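Look at the structures before anything else: `CCC[CH2:9][OH:6].C[C:5](C(F)F)=[O:2]>>CCC[CH:9]=[O:6].C[C@@H:5](C(F)F)[OH:2]`. On the left, C9 carries O6, a propyl chain and H9, and O6 carries H6. In the other molecule, C5 is double-bonded to O2 and carries a methyl group and a difluoromethyl group. What has to change? H9 leaves C9 for C5, and H6 leaves O6 for O2. So H9-C5 and H6-O2 form, while H9-C9 and O6-H6 break. C9-O6 rises to a double bond, and C5-O2 drops to a single bond.

As drawn, from left to right, this step is an uncatalysed transfer of two hydrogens from an alcohol to a carbonyl group.

You have two questions to carry through this case. How high does the saddle point stand above the separated molecules, and how far does that number differ from one level of theory to another? The saddle point and the minima on both sides were optimised at B3LYP-D3(BJ)/def2-SVP, and every other level here is a single point on those geometries. Take this as your convention: the setting, unless another is named: electronic energy, B3LYP-D3(BJ)/def2-SVP, the gas phase, with a barrier measured from the separated molecules.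

So what does the geometry's own level say? The calculation gives a 17.8 kcal/mol barrier in electronic energy above the separated molecules at B3LYP-D3(BJ)/def2-SVP in the gas phase, alongside a reaction energy of -4.5 kcal/mol in electronic energy between the separate, relaxed molecules of the two sides at B3LYP-D3(BJ)/def2-SVP in the gas phase.

Now change the basis set alone. What comes out? On the same geometries you find a 20.8 kcal/mol barrier in electronic energy above the separated molecules at B3LYP-D3(BJ)/6-31G(d)//B3LYP-D3(BJ)/def2-SVP in the gas phase, alongside a reaction energy of -4.3 kcal/mol in electronic energy between the separate, relaxed molecules of the two sides at B3LYP-D3(BJ)/6-31G(d)//B3LYP-D3(BJ)/def2-SVP in the gas phase. With B3LYP-D3(BJ)/def2-SVP as the reference, B3LYP-D3(BJ)/6-31G(d)//B3LYP-D3(BJ)/def2-SVP gives a barrier, counted from the separated molecules, that is 3.0 kcal/mol higher, in electronic energy in the gas phase.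

Next, take a different functional. What do you get with its smaller-numbered entry, the split-valence basis set? You get a 23.9 kcal/mol barrier in electronic energy above the separated molecules at M06-2X/6-31G(d)//B3LYP-D3(BJ)/def2-SVP in the gas phase, paired with a reaction energy of -5.0 kcal/mol in electronic energy between the separate, relaxed molecules of the two sides at M06-2X/6-31G(d)//B3LYP-D3(BJ)/def2-SVP in the gas phase. With B3LYP-D3(BJ)/def2-SVP as the reference, M06-2X/6-31G(d)//B3LYP-D3(BJ)/def2-SVP gives a barrier, counted from the separated molecules, that is 6.1 kcal/mol higher, in electronic energy in the gas phase.

And with the triple-zeta basis set? On those geometries you now have a 25.2 kcal/mol barrier in electronic energy above the separated molecules at M06-2X/def2-TZVP//B3LYP-D3(BJ)/def2-SVP in the gas phase, paired with a reaction energy of -4.8 kcal/mol in electronic energy between the separate, relaxed molecules of the two sides at M06-2X/def2-TZVP//B3LYP-D3(BJ)/def2-SVP in the gas phase. With B3LYP-D3(BJ)/def2-SVP as the reference, M06-2X/def2-TZVP//B3LYP-D3(BJ)/def2-SVP gives a barrier, counted from the separated molecules, that is 7.4 kcal/mol higher, in electronic energy in the gas phase.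

One functional remains, again in two basis sets. Its split-valence partner comes first, with a 21.1 kcal/mol barrier in electronic energy above the separated molecules at ωB97X-D/def2-SVP//B3LYP-D3(BJ)/def2-SVP in the gas phase and a reaction energy of -4.5 kcal/mol in electronic energy between the separate, relaxed molecules of the two sides at ωB97X-D/def2-SVP//B3LYP-D3(BJ)/def2-SVP in the gas phase. With B3LYP-D3(BJ)/def2-SVP as the reference, ωB97X-D/def2-SVP//B3LYP-D3(BJ)/def2-SVP gives a barrier, counted from the separated molecules, that is 3.3 kcal/mol higher, in electronic energy in the gas phase.

What about its triple-zeta partner? On the same geometries you find a 25.3 kcal/mol barrier in electronic energy above the separated molecules at ωB97X-D/def2-TZVP//B3LYP-D3(BJ)/def2-SVP in the gas phase and a reaction energy of -3.9 kcal/mol in electronic energy between the separate, relaxed molecules of the two sides at ωB97X-D/def2-TZVP//B3LYP-D3(BJ)/def2-SVP in the gas phase. With B3LYP-D3(BJ)/def2-SVP as the reference, ωB97X-D/def2-TZVP//B3LYP-D3(BJ)/def2-SVP gives a barrier, counted from the separated molecules, that is 7.5 kcal/mol higher, in electronic energy in the gas phase.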